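Here is the step on the board, with its labels: `CC(C)[C:5]#[N+:2][CH-:6]/[C:7](C)=[N:4]/C1CC1>>CC(C)[c:5]1[n:2][cH:6][c:7](C)[n:4]1C1CC1`. Start with the two atoms that must meet. C5 carries an isopropyl group and is triple-bonded to N2, which bears the positive formal charge. N4 carries a cyclopropyl group and is double-bonded to C7, and C7 carries a methyl group. Next to C7 stands C6, with one hydrogen and the negative formal charge. Which bond is new? C5-N4 forms. In the same step C6-C7 gains double-bond character, while C5-N2 drops to a double bond and C7-N4 to a single bond in the product's Kekulé form. The product, as drawn, has a five-membered ring. The step drawn here, read from left to right, is a ring closure of a C-imidoyl nitrile ylide to an imidazole.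

So what do you want to know? How high is the barrier, and how far does that number move when you change the kind of energy or the level of theory? Before any number, you need the convention. Energies are given in electronic energy at ωB97M-V/def2-TZVP//B3LYP-D3(BJ)/def2-SVP in the gas phase and a barrier is counted from the reactant at its lowest located minimum, unless something else is named. On that footing the calculation gives a 0.7 kcal/mol barrier above the reactant at its lowest located minimum, in electronic energy at ωB97M-V/def2-TZVP//B3LYP-D3(BJ)/def2-SVP in the gas phase.

Now walk through the kinds of energy, one at a time. What does the zero-point term do? You get a 0.6 kcal/mol barrier above the reactant at its lowest located minimum, in electronic energy with zero-point energy at ωB97M-V/def2-TZVP//B3LYP-D3(BJ)/def2-SVP in the gas phase. And enthalpy? Here you find a 0.1 kcal/mol barrier above the reactant at its lowest located minimum, in enthalpy at ωB97M-V/def2-TZVP//B3LYP-D3(BJ)/def2-SVP in the gas phase. Free energy comes next, and the calculation arrives at a 2.1 kcal/mol barrier above the reactant at its lowest located minimum, in free energy (harmonic, 1 atm) at ωB97M-V/def2-TZVP//B3LYP-D3(BJ)/def2-SVP in the gas phase. The treatment of low modes after Grimme gives each vibration an entropy between that of a harmonic oscillator and that of a free rotor, the softer the vibration the closer to the rotor, while zero-point energy and enthalpy stay harmonic. Applied to this saddle point, that treatment brings a 1.5 kcal/mol barrier above the reactant at its lowest located minimum, in free energy (low modes after Grimme, 1 atm) at ωB97M-V/def2-TZVP//B3LYP-D3(BJ)/def2-SVP in the gas phase. What about the standard state? Change it, and you read a 2.1 kcal/mol barrier above the reactant at its lowest located minimum, in free energy (harmonic, 1 M) at ωB97M-V/def2-TZVP//B3LYP-D3(BJ)/def2-SVP in the gas phase. The counterpart with the low modes treated is a 1.5 kcal/mol barrier above the reactant at its lowest located minimum, in free energy (low modes after Grimme, 1 M) at ωB97M-V/def2-TZVP//B3LYP-D3(BJ)/def2-SVP in the gas phase.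

Now hold the geometries still and swap the method. With the saddle point and the minima on both sides kept as optimised at B3LYP-D3(BJ)/def2-SVP, the barrier in electronic energy above the reactant at its lowest located minimum in the gas phase comes to 1.4 kcal/mol at B3LYP-D3(BJ)/def2-SVP, 3.5 kcal/mol at B3LYP/6-31G(d), 1.5 kcal/mol at B3LYP-D3(BJ)/6-31G(d), 2.3 kcal/mol at M06-2X/6-31G(d) and 0.7 kcal/mol at ωB97M-V/def2-TZVP. Take the other levels one at a time against the level of the geometries. To begin, with B3LYP-D3(BJ)/def2-SVP as the reference, B3LYP/6-31G(d)//B3LYP-D3(BJ)/def2-SVP gives a barrier, counted from the reactant at its lowest located minimum, that is 2.1 kcal/mol higher, in electronic energy in the gas phase. Next, with B3LYP-D3(BJ)/def2-SVP as the reference, B3LYP-D3(BJ)/6-31G(d)//B3LYP-D3(BJ)/def2-SVP moves the barrier, counted from the reactant at its lowest located minimum, by no more than 0.1 kcal/mol, in electronic energy in the gas phase: the two values count as about the same. Finally, with B3LYP-D3(BJ)/def2-SVP as the reference, M06-2X/6-31G(d)//B3LYP-D3(BJ)/def2-SVP moves the barrier, counted from the reactant at its lowest located minimum, by no more than 0.9 kcal/mol, in electronic energy in the gas phase: the two values count as about the same.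

Where does the step lead? The step has a reaction energy of -53.2 kcal/mol between the minima at the two ends of the path, in electronic energy at B3LYP-D3(BJ)/def2-SVP in the gas phase. It also shows a reaction energy of -60.3 kcal/mol between the minima at the two ends of the path, in electronic energy at ωB97M-V/def2-TZVP//B3LYP-D3(BJ)/def2-SVP in the gas phase.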